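We write the step on the board: `c1(-n2n[n:6]c3c(ncn3c2=O)C(N)=O)ccc([N+](=O)[O-])cc1.C([CH2:7][Cl:9])(NC)=O>>n1[n+:6](c2c(C(=O)N)ncn2c(n1-c1ccc([N+](=O)[O-])cc1)=O)[CH2:7]C(NC)=O.[Cl-:9]`. The forecaster thought of charge before anything else. It reasoned that two neutral partners should give a cationic ring and a chloride ion. It expected only their mutual attraction and the polarisability of the molecules to support those separating charges. That should push the barrier up. The forecaster judged N6 a poor nucleophile in an electron-deficient fused ring. It thought the ring carbonyl, the primary amide and the nitrophenyl group would hold the lone pair tightly. On the other partner, the forecaster thought the carbonyl next to C7 would make this carbon more reactive than a simple alkyl chloride. It expected contacts from amide hydrogens to the departing chloride to lower the barrier. Similar contacts among the reactants should offset part of that gain. The forecaster concluded that the barrier would sit somewhat above that of a good amine nucleophile with a simple alkyl chloride. Because the step should be strongly uphill, the forecaster expected C7-Cl9 to be well stretched, with substantial chloride character. It expected the weak nucleophile to leave N6-C7 long and short of completion.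

The drawing shows a substitution of halide by a pyridine-type nitrogen.

Let us read the labels off the board. N6 is a ring nitrogen of the substrate, and C7 is the methylene carbon of the chloroacetamide, bonded to Cl9 and to the amide carbonyl carbon. In the product N6 carries the positive charge, and chloride stands alone. So N6-C7 forms and C7-Cl9 breaks.

We begin with the geometry around C7, where the calculation yields N6-C7-Cl9 at 161° in the transition state. For the bond that breaks, we write down C7-Cl9 measuring 1.79 Å in the path's first minimum and C7-Cl9 measuring 2.53 Å in the transition structure. The forecast of 2.45 Å for C7-Cl9 proved 0.08 Å too short. The bond that forms comes next, with an N6-C7 distance of 1.49 Å at the end of the path and N6-C7 measuring 1.86 Å at the transition state. The forecast of 1.95 Å for N6-C7 lay 0.09 Å too long.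

We need one definition for the next two figures: bond orders (Wiberg) and charges were taken from GFN2-xTB. Beside those lengths we write a bond order of 0.52 for N6-C7 at the saddle and a bond order of 0.32 for C7-Cl9.

Now we come to the height of the step, and we fix our terms: the measure is gas-phase electronic energy, from the partners' complex, save where noted. The origin of both energies and geometries is OrbMol v2, which is a neural network potential. For this displacement the computation gives a barrier that comes to 48.9 kcal/mol. The blind forecast of 36.0 kcal/mol for the barrier was 12.9 kcal/mol too low. A single initial conformer underlies the barrier. The potential was fitted to ωB97M-V with def2-TZVPD.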